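Start with the groups at the reacting atoms, as drawn in `C=[N:5]/C=[C:2](/C)[CH:1]=C>>C=[N+:5](/C=[C-:2]/C)[CH:1]=C`. A carbon-nitrogen bond forms and a carbon-carbon bond breaks: this pattern the step shares with the other members of its class, steps that start from one molecule, all from two public data sets, all recomputed alike. In the steps of one class the same bonds change and the same ones share an atom; the members have at most 10 non-hydrogen atoms. The reactant is a neutral open chain of six heavy atoms with one methyl branch and three double bonds. C2 is the branch point and carries no hydrogen: it holds the methyl group, a single bond to C1 and a double bond to a methine carbon. C1 is the inner carbon of a vinyl group, with one hydrogen of its own and a terminal methylene as its double-bond partner. The methine carbon on the other side of C2 is singly bonded to N5, and N5 has a double bond to a second terminal methylene and carries no hydrogen. Along the chain, C1 and N5 are separated by two atoms, C2 and that methine carbon. The C2-C1 bond breaks and the C1-N5 bond forms, which takes the vinyl group from carbon to nitrogen. In the product the new bond makes N5 a nitrogen with three carbon neighbours and a formal positive charge, and C2, now bonded to the methyl group and the methine carbon alone, bears a formal negative charge. Geometries from B3LYP-D3(BJ)/def2-SVP; on them electronic energies in the gas phase, barriers from the minimum at the reactant end of the path. From M06-2X/def2-TZVP to ωB97M-V/def2-TZVP this step's barrier goes from 81.4 kcal/mol to 81.9 kcal/mol: by +0.5 kcal/mol. Its class, 297 steps computed alike, has a median of -0.6 kcal/mol for that change, with eight of ten from -1.4 kcal/mol to +2.3 kcal/mol: this step lies inside that span. The class moves by -0.6 kcal/mol in the median, by less than its allowance; on a single step the median may help or not; for a next step of this class computed alike, add the class's median to its barrier at M06-2X/def2-TZVP and allow 2.9 kcal/mol either way for the barrier at ωB97M-V/def2-TZVP: it held in eight of ten or more of these steps. On this step itself the barrier at M06-2X/def2-TZVP lies 0.5 kcal/mol from the one at ωB97M-V/def2-TZVP; the median added brings it to 80.8 kcal/mol, 1.1 kcal/mol away: within the allowance; on this step the median added makes the miss larger, not smaller. The 297 steps counted include this step.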